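`O=c1o[cH:4][c:7](C(F)(F)F)[cH:5][cH:3]1.CN(C)C(=O)[C:2]#[CH:1]`

On the pyrone, C4 sits next to the ring oxygen and C3 next to the lactone carbonyl, while C7, the neighbour of C4, carries the trifluoromethyl group. C5 lies between C7 and C3. On the alkyne, C2 carries the dimethylamide group and C1 is the terminal carbon with its hydrogen. The reaction as drawn is `O=c1o[cH:4][c:7](C(F)(F)F)[cH:5][cH:3]1.CN(C)C(=O)[C:2]#[CH:1]>>CN(C)C(=O)[C:2]1=[CH:1][C@H:4]2OC(=O)[C@@H:3]1[CH:5]=[C:7]2C(F)(F)F`. As drawn, from left to right, this step is a Diels-Alder reaction of a 2-pyrone with an alkyne.

Two bonds form, C3-C2 and C4-C1. The ring oxygen and the lactone carbonyl stay in the drawn product, where they bridge C4 and C3. That product shows a double bond at C5-C7 and another at C2-C1, and the dimethylamide group stays on C2.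

The forecaster reasoned that the dimethylamide group would make the alkyne electron poor, with C1 as its more electrophilic end. It thought the ring oxygen would still donate into C4, and so mistook C4 for the more nucleophilic end of the ring, though that donation in fact enriches the far end, C3. The forecaster concluded that C4-C1 would change before C3-C2. It expected one concerted passage with no intermediate. The transition state should sit midway between the two ends, with both new bonds partly formed. The forecaster argued that both partners would be electron poor and that the ring would have to give up some stabilization. The barrier should therefore stand above that of an ordinary diene with an activated alkyne.

Now the calculation. What follows is electronic energy at B3LYP-D3(BJ)/def2-SVP in the gas phase wherever nothing else is named, with each barrier counted from the complex of the two partners. By bond order is meant the Wiberg bond order in the IAO basis. On the climb, watch C3 and C4: at 26% of the stretch of the path in which the bonds change the electronic energy at B3LYP-D3(BJ)/def2-SVP in the gas phase is 23.1 kcal/mol above the complex of the two partners, with C3-C2 at 2.50 Å (bond order 0.15), C4-C1 at 2.21 Å (0.25).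

Where does the transition state lie? The transition state comes at 37% of the stretch of the path in which the bonds change. On its place along the bond changes, the blind forecast that the transition state would be central does not hold: the two forming bonds have made 34% of their change in bond order at the transition state, on average: by that measure (under 40% early, over 60% late) it is early; where it lies on the way, in per cent of the stretch, is another measure.

How high is the barrier? The calculation finds a barrier of 27.1 kcal/mol in electronic energy above the complex of the two partners at ωB97M-V/def2-TZVP//B3LYP-D3(BJ)/def2-SVP in the gas phase. Beside it stands a barrier of 24.9 kcal/mol in electronic energy above the complex of the two partners at B3LYP-D3(BJ)/def2-SVP in the gas phase. The blind forecast of 24.0 kcal/mol for the barrier in electronic energy above the complex of the two partners at B3LYP-D3(BJ)/def2-SVP in the gas phase lies 0.9 kcal/mol under the calculated value and counts as a hit.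

Do C4-C1 and C3-C2 change together or one after the other? The blind forecast that C4-C1 would change before C3-C2 along the path has the numbers leaning in its favour: they put C4-C1 ahead, though not by enough on every measure for a firm call. C4-C1 is half changed at 42% of the stretch of the path in which the bonds change, and C3-C2 is half changed at 57% of that stretch. As for the shape of the path, the blind forecast that the path would run in one stage holds: along the path the bonds change in one stage.

Then look at C3 and C4 once more: at 99% of the stretch of the path in which the bonds change the electronic energy at B3LYP-D3(BJ)/def2-SVP in the gas phase is 18.0 kcal/mol below the complex of the two partners, with C3-C2 at 1.63 Å (bond order 0.89), C4-C1 at 1.55 Å (0.97). The point at 99% of that stretch is not the path's end: its energy stands 10.4 kcal/mol above the minimum at the product end of the path. The calculation gives a -28.4 kcal/mol reaction energy in electronic energy between the minima at the two ends of the path at B3LYP-D3(BJ)/def2-SVP in the gas phase.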